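Question: how does the step `CCC[C:2]1=[C:8](C)[CH2:4]S[CH2:1]1>>CCC[c:2]1[c:8](C)[cH:4]s[cH:1]1.[H][H]` run along its path, how high is its barrier, and do its bonds change together or in turn?

C1 and C4 are the two ring carbons joined to the sulfur atom, and each carries a hydrogen that leaves, H1 on C1 and H4 on C4. The propyl group sits on C2, the neighbour of C1, and the methyl group sits on C8, the neighbour of C4. C2 and C8 share the ring's double bond as drawn. H4-H1 forms, and H4-C4 and C1-H1 break. As drawn, from left to right, this step is a loss of dihydrogen from a five-membered ring (a 1,4-elimination across the ring).

The forecaster reasoned that the electrons would move in a cycle with no intermediate possible; it expected a single stage. The forecaster judged that the two hydrogens would have to approach each other across the ring at a high cost. It expected the sulfur atom to weaken the carbon-hydrogen bonds beside it and the aromatic product to pay back part of that cost. The forecaster reasoned that the hydrogens would first have to move out of their bonds toward each other, so C1-H1 should change before H4-H1. It expected a central transition state with the hydrogens partly bound.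

The path can now be followed from the reactant end. Unless the sentence names something else, read every energy as electronic energy at B3LYP-D3(BJ)/def2-SVP in the gas phase and every barrier as measured from the minimum at the reactant end of the path. Bond orders are Wiberg bond orders in the IAO basis.

Start with H4, H1 and the two bonds that hold them, H4-C4 and C1-H1. 7% into the stretch of the path in which the bonds change, the electronic energy at B3LYP-D3(BJ)/def2-SVP in the gas phase stands at 35.6 kcal/mol above the minimum at the reactant end of the path; H4-H1 is 1.50 Å long (bond order 0.06), H4-C4 is 1.24 Å long (0.85), C1-H1 is 1.24 Å long (0.85).

Where does the transition state lie? The transition state is reached at 36% of the stretch of the path in which the bonds change. H4-H1, H4-C4 and C1-H1 are again the bonds to read. 36% into the stretch of the path in which the bonds change, the electronic energy at B3LYP-D3(BJ)/def2-SVP in the gas phase stands at 60.5 kcal/mol above the minimum at the reactant end of the path; H4-H1 is 1.03 Å long (bond order 0.45), H4-C4 is 1.55 Å long (0.45), C1-H1 is 1.55 Å long (0.44).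

For the height of that saddle point, the calculation gives a barrier that comes to 63.7 kcal/mol above the minimum at the reactant end of the path, in electronic energy at ωB97M-V/def2-TZVP//B3LYP-D3(BJ)/def2-SVP in the gas phase. Beside it stands a barrier that comes to 60.5 kcal/mol above the minimum at the reactant end of the path, in electronic energy at B3LYP-D3(BJ)/def2-SVP in the gas phase. The blind forecast of 50.0 kcal/mol for the barrier in electronic energy above the minimum at the reactant end of the path at B3LYP-D3(BJ)/def2-SVP in the gas phase came out 10.5 kcal/mol too low.

Now the place of the saddle point on the way between the two ends. The blind forecast that the transition state would be central holds: early or late is judged here by the bond orders: on average the three forming and breaking bonds have come 50% of their way at the transition state (early under 40%, late over 60%), which makes it central; the place on the way, in per cent of the stretch, is a second measure.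

Do the bonds change together or one after the other? The blind forecast that C1-H1 would change before H4-H1 along the path does not hold: along the path C1-H1 and H4-H1 change together. Along the path C1-H1 and H4-C4 change together. C1-H1 and H4-C4 are about equally far along at the transition state.

The profile as a whole comes next. The blind forecast that the path would run in one stage holds: the path has a single stage.

Finally, the point at 36% of the stretch of the path in which the bonds change is not the path's end: its energy stands 45.0 kcal/mol above the minimum at the product end of the path. The step has a 15.5 kcal/mol reaction energy between the minima at the two ends of the path, in electronic energy at B3LYP-D3(BJ)/def2-SVP in the gas phase.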